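Look at the groups on the reacting atoms in `Cl[C:3]([CH:4]=[CH2:8])=[CH2:5].C[C:1](C=O)=[CH2:2]>>C[C@@:1]1(C=O)[CH2:8][CH:4]=[C:3](Cl)[CH2:5][CH2:2]1`. C1 carries a methyl group and a formyl group, and its partner C2 is a bare methylene end. C3 carries the chlorine and is joined to C5, a methylene end. C4 carries a hydrogen and is joined to C8, the other methylene end. The step drawn here, read from left to right, is a Diels-Alder reaction. Which bonds change? Two bonds form, C8-C1 and C5-C2. C4-C3 rises to a double bond, while C8-C4, C3-C5 and C1-C2 each drop to a single bond. In the product, C1 is a quaternary centre in a six-membered ring.

What would you predict from these structures alone? The forecaster reasoned that the aldehyde group would lower the empty orbital of the alkene and that the chlorine would be a weak donor to the diene. From that pairing one would expect normal demand. The forecaster expected the quaternary centre at C1 to push the barrier up. The forecaster reasoned that the step would trade three pi bonds for two new single bonds and one new pi bond. The forecaster expected the quaternary centre and the lost conjugation of the aldehyde with its alkene to temper the energy released.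

So how high is the climb? Unless something else is named, an energy here is an electronic energy at ωB97M-V/def2-TZVP on geometries from B3LYP-D3(BJ)/def2-SVP in the gas phase and a barrier is counted from the separated molecules. The calculation finds a barrier of 19.8 kcal/mol in electronic energy above the separated molecules at ωB97M-V/def2-TZVP//B3LYP-D3(BJ)/def2-SVP in the gas phase. The blind forecast of 22.0 kcal/mol for the barrier in electronic energy above the separated molecules at ωB97M-V/def2-TZVP//B3LYP-D3(BJ)/def2-SVP in the gas phase lies 2.2 kcal/mol over the calculated value.

Now change the kind of energy. Next on the ladder comes a barrier of 21.4 kcal/mol in electronic energy with zero-point energy above the separated molecules at ωB97M-V/def2-TZVP//B3LYP-D3(BJ)/def2-SVP in the gas phase. The enthalpy of activation is the heat content of the saddle point minus that of the separated molecules, with zero-point and thermal energy included and entropy left out. For this step you get a barrier of 20.7 kcal/mol in enthalpy above the separated molecules at ωB97M-V/def2-TZVP//B3LYP-D3(BJ)/def2-SVP in the gas phase. Free energy brings a barrier of 34.4 kcal/mol in free energy (harmonic, 1 atm) above the separated molecules at ωB97M-V/def2-TZVP//B3LYP-D3(BJ)/def2-SVP in the gas phase. With the other treatment of the low modes, you have a barrier of 34.9 kcal/mol in free energy (low modes after Grimme, 1 atm) above the separated molecules at ωB97M-V/def2-TZVP//B3LYP-D3(BJ)/def2-SVP in the gas phase. The standard state comes last, and here you meet a barrier of 32.5 kcal/mol in free energy (harmonic, 1 M) above the separated molecules at ωB97M-V/def2-TZVP//B3LYP-D3(BJ)/def2-SVP in the gas phase beside a barrier of 33.0 kcal/mol in free energy (low modes after Grimme, 1 M) above the separated molecules at ωB97M-V/def2-TZVP//B3LYP-D3(BJ)/def2-SVP in the gas phase.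

What about the method itself? Level after level on the same structures (the saddle point and the minima on both sides, from B3LYP-D3(BJ)/def2-SVP), the barrier in electronic energy above the separated molecules in the gas phase reads 12.3 kcal/mol at B3LYP-D3(BJ)/def2-SVP, 16.0 kcal/mol at B3LYP-D3(BJ)/def2-TZVP, 18.9 kcal/mol at M06-2X/def2-TZVP, 10.8 kcal/mol at PBE0-D3(BJ)/def2-SVP and 19.8 kcal/mol at ωB97M-V/def2-TZVP. Which way does each one move? Set against B3LYP-D3(BJ)/def2-SVP, B3LYP-D3(BJ)/def2-TZVP//B3LYP-D3(BJ)/def2-SVP raises the barrier, counted from the separated molecules, by 3.7 kcal/mol; both barriers are in electronic energy in the gas phase. Next, set against B3LYP-D3(BJ)/def2-SVP, M06-2X/def2-TZVP//B3LYP-D3(BJ)/def2-SVP raises the barrier, counted from the separated molecules, by 6.6 kcal/mol; both barriers are in electronic energy in the gas phase. And for the remaining one, set against B3LYP-D3(BJ)/def2-SVP, PBE0-D3(BJ)/def2-SVP//B3LYP-D3(BJ)/def2-SVP lowers the barrier, counted from the separated molecules, by 1.5 kcal/mol; both barriers are in electronic energy in the gas phase.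

And the medium? The barrier, counted from the separated molecules, falls by 1.2 kcal/mol on the way from the gas phase into a conductor-like polarizable continuum model of acetonitrile, at B3LYP-D3(BJ)/def2-SVP, in electronic energy, and the barrier, counted from the separated molecules, falls by 1.7 kcal/mol on the way from the gas phase into the SMD (solvation model based on density) continuum model of acetonitrile, at B3LYP-D3(BJ)/def2-SVP, in electronic energy. With the other solvent, the barrier, counted from the separated molecules, moves by 0.5 kcal/mol on the way from the gas phase into a conductor-like polarizable continuum model of toluene, at B3LYP-D3(BJ)/def2-SVP, in electronic energy: the two values count as about the same, and the barrier, counted from the separated molecules, moves by 0.6 kcal/mol on the way from the gas phase into the SMD (solvation model based on density) continuum model of toluene, at B3LYP-D3(BJ)/def2-SVP, in electronic energy: the two values count as about the same.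

Where does the step lead? The path has a reaction energy of -44.1 kcal/mol in electronic energy between the minima at the two ends of the path at B3LYP-D3(BJ)/def2-SVP in the gas phase. The calculation gives a reaction energy of -47.1 kcal/mol in electronic energy between the minima at the two ends of the path at ωB97M-V/def2-TZVP//B3LYP-D3(BJ)/def2-SVP in the gas phase. The step reaches a reaction energy of -44.7 kcal/mol in electronic energy between the separate, relaxed molecules of the two sides at ωB97M-V/def2-TZVP//B3LYP-D3(BJ)/def2-SVP in the gas phase. The blind forecast of -36.0 kcal/mol for the reaction energy in electronic energy between the separate, relaxed molecules of the two sides at ωB97M-V/def2-TZVP//B3LYP-D3(BJ)/def2-SVP in the gas phase lies 8.7 kcal/mol over the calculated value.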